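Question: for the shift of the formyl group in `C/[C:7](=[N:6]\N)[NH:2][CH:4]=O` to give `[H]/N=C(\C)N(N)C=O`, how high is the barrier, and how does that number move when the level of theory is changed?

Answer. One bond has to be made and one has to be broken. C4-N6 forms, and N2-C4 breaks. C4 is the formyl carbon. In the reactant it is bonded to N2, the nitrogen that also carries a hydrogen. N2 is bonded to C7, which bears the methyl group and is doubly bonded to N6, and N6 carries the amino group. In the product C4 is bonded to N6. The drawn double bond moves as well: N2-C7 rises to a double bond, and C7-N6 drops to a single bond. With labels the step is `C/[C:7](=[N:6]\N)[NH:2][CH:4]=O>>[H]/[N:2]=[C:7](\C)[N:6](N)[CH:4]=O`. At the saddle point the reacting atoms C4, N2, C7 and N6 form a ring of four atoms.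

Two things are open. How high is the climb to this saddle point? Which way does each other level move it?

The saddle point and the minima on both sides were optimised once, and every other level is a single point on those geometries. As for conventions, the level is B3LYP-D3(BJ)/def2-SVP in the gas phase and the energies are given in electronic energy, unless something else is named; a barrier is counted from the minimum at the reactant end of the path. For the climb to the four-membered ring, the barrier in electronic energy above the minimum at the reactant end of the path in the gas phase, always with the saddle point and the minima on both sides as optimised at B3LYP-D3(BJ)/def2-SVP, comes to 34.2 kcal/mol at B3LYP-D3(BJ)/def2-SVP, 34.0 kcal/mol at B3LYP/def2-SVP, 34.1 kcal/mol at M06-2X/def2-TZVP and 32.5 kcal/mol at ωB97M-V/def2-TZVP.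

The reaction energies come next, in the same order of levels. At the level of the geometries the calculation gives a reaction energy of -3.0 kcal/mol in electronic energy between the minima at the two ends of the path at B3LYP-D3(BJ)/def2-SVP in the gas phase. Leaving the dispersion term out, the calculation gives a reaction energy of -2.5 kcal/mol in electronic energy between the minima at the two ends of the path at B3LYP/def2-SVP//B3LYP-D3(BJ)/def2-SVP in the gas phase. The next level gives a reaction energy of -4.0 kcal/mol in electronic energy between the minima at the two ends of the path at M06-2X/def2-TZVP//B3LYP-D3(BJ)/def2-SVP in the gas phase. The remaining level gives a reaction energy of -4.3 kcal/mol in electronic energy between the minima at the two ends of the path at ωB97M-V/def2-TZVP//B3LYP-D3(BJ)/def2-SVP in the gas phase.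

Now the shifts of the barrier. For the dispersion term, at B3LYP-D3(BJ)/def2-SVP, in electronic energy, the D3(BJ) dispersion term moves the barrier, counted from the minimum at the reactant end of the path, by 0.2 kcal/mol, which counts as about the same. Set against B3LYP-D3(BJ)/def2-SVP, M06-2X/def2-TZVP//B3LYP-D3(BJ)/def2-SVP moves the barrier, counted from the minimum at the reactant end of the path, by 0.1 kcal/mol, which counts as about the same, both in electronic energy in the gas phase. Set against B3LYP-D3(BJ)/def2-SVP, ωB97M-V/def2-TZVP//B3LYP-D3(BJ)/def2-SVP lowers the barrier, counted from the minimum at the reactant end of the path, by 1.7 kcal/mol, both in electronic energy in the gas phase.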